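At the top of this step, how much of the old bond to silicon is left, and how much of the new one stands?

The step as drawn is `C1COC([C:6]2=[CH:8][CH:4]=[CH:9][C@H:3]2[SiH3:2])O1>>C1COC([C:6]2=[CH:3][C@H:9]([SiH3:2])[CH:4]=[CH:8]2)O1`.

As drawn, from left to right, this step is a [1,5]-sigmatropic shift of a silyl group around a cyclopentadiene ring.

The reactant is a five-membered carbon ring with a second five-membered ring attached to it, and that second ring holds two oxygens. The oxygen-bearing ring stands on C6. The silyl group stands on C3, the one carbon of the carbon ring with no double bond, and C3 is joined to C6 and to C9. In the product the silyl group stands on C9.

Which bonds have to change? Si2-C3 breaks and Si2-C9 forms. The double bonds of the ring shift as well: C3-C6 rises to a double bond, and so does C4-C8, while C9-C4 drops to a single bond, and so does C8-C6.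

How long are the two bonds to silicon at the saddle point? The path opens with an Si2-C3 distance of 1.92 Å at the reactant end of the path and closes with an Si2-C9 distance of 1.92 Å at the product end of the path. Between them stands a structure with a single imaginary frequency of 346i cm-1 and lengths of 2.14 Å for Si2-C9 and 2.17 Å for Si2-C3 at the transition state.

How far has each of these bonds come? Charges are IAO charges and bond orders are Wiberg bond orders in the IAO basis, at B3LYP-D3(BJ)/def2-SVP. The optimised structure has a bond order of 0.46 for Si2-C9 at the transition state and a bond order of 0.40 for Si2-C3. In terms of progress, Si2-C9 has made 54% of its change in bond order, and Si2-C3 has made 54% of its change in bond order. Their balance stands at a synchronicity of 1.00 at the transition state.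

Where does this point lie between reactant and product? This is a central transition state. Along the path the bonds change in one stage.

What do the ring bonds look like there? Of the two drawn double in the product, the saddle point has a bond order of 1.33 for C3-C6 at the transition state and a bond order of 1.47 for C4-C8. Of the two drawn double in the reactant, it has a bond order of 1.31 for C9-C4 and a bond order of 1.40 for C8-C6.

Does the silicon change its charge in transit? The calculation sets Si2 with a charge of 0.66 e at the reactant end of the path beside Si2 with a charge of 0.69 e at the transition state. And the carbons at either side of it? The carbon that loses the silyl group appears as C3 with a charge of -0.36 e at the reactant end of the path beside C3 with a charge of -0.23 e at the transition state. The carbon that receives it appears as C9 with a charge of -0.15 e at the reactant end of the path beside C9 with a charge of -0.25 e at the transition state.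

How high is the barrier? For the energies, here the level is ωB97M-V/def2-TZVP//B3LYP-D3(BJ)/def2-SVP in the gas phase, energies are told in electronic energy with zero-point energy and a barrier is measured from the reactant at its lowest located minimum, save where something else is named. Reaching the saddle point takes a 13.7 kcal/mol barrier above the reactant at its lowest located minimum, in electronic energy with zero-point energy at ωB97M-V/def2-TZVP//B3LYP-D3(BJ)/def2-SVP in the gas phase.

Where does the step end? It closes on a 1.3 kcal/mol reaction energy between the reactant and the product, each at its lowest located minimum, in electronic energy with zero-point energy at ωB97M-V/def2-TZVP//B3LYP-D3(BJ)/def2-SVP in the gas phase.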